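I begin with the ring of six reacting atoms in which the bonds change, and I draw it for the methyl member: `C[C:2]([CH:7]=[CH2:5])=[CH2:6].c1cc(C[CH:9]=[O:3])ccn1>>C[C:2]1=[CH:7][CH2:5][C@@H:9](Cc2ccncc2)[O:3][CH2:6]1`. Reading round it, I get C5, C7, C2, C6, O3, C9, and back to C5. The diene `[CH2:5]=[CH:7][C:2](=[CH2:6])C` brings the four carbons. The aldehyde `[O:3]=[CH:9]Cc1ccncc1` brings C9 and O3. C5 and C6 are the two methylene ends of the diene. C9 is the aldehyde carbon and O3 is its oxygen.

Now the changes, straight from the drawing. Two bonds form: C5-C9 and C6-O3. I look at the product `C[C:2]1=[CH:7][CH2:5][C@@H:9](Cc2ccncc2)[O:3][CH2:6]1` and trace the rest. C7-C2 rises to a double bond. C5-C7 drops to a single bond. C2-C6 drops to a single bond. C9-O3 drops to a single bond. The product ring holds five carbons and one oxygen. C9 also bears a methylene that leads to the pyridine ring. That part stands outside the reacting atoms, and it is drawn alike on both sides of the reaction.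

All of this is shared. Every member has the same aldehyde and the same labels on the reacting atoms. In every member the reacting atoms form a ring of six.

What differs? One group, on C2. The other three dienes are `C=CC(=C)C(F)(F)F` with the trifluoromethyl group, `C=CC(=C)Cl` with the chloro group and `C=CC(=C)C=O` with the formyl group.

Where does that group sit relative to the reacting atoms? C2 is itself one of them, between C7 and C6. It is neither of the diene atoms that take a new bond. Counting round the ring, C2 is one bond from C6 and two bonds from C5. I keep that count in mind for the two new bonds. In each product the group stays on C2, at one end of the ring double bond.

How do I sort the members as drawn? By the atom that joins the group to C2. The methyl, trifluoromethyl and formyl groups join through carbon. The chloro group joins through chlorine. Within the three carbon groups I look one atom outward. The methyl group has three hydrogens there. The trifluoromethyl group has three fluorines. The formyl group has a hydrogen and an oxygen, with a carbon-oxygen double bond of its own.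

That is all the drawings give me. Two questions stay open. How high is the climb for each group? And which other quantity changes from member to member along with it? I take them in that order.

One convention holds for everything below: unless the sentence names something else, read every energy as electronic energy at ωB97M-V/def2-TZVP on geometries from B3LYP-D3(BJ)/def2-SVP in the gas phase and every barrier as measured from the separated molecules.

I go to the climb itself. In the calculation, in rising order of the barrier in electronic energy above the separated molecules at ωB97M-V/def2-TZVP//B3LYP-D3(BJ)/def2-SVP in the gas phase: the formyl member, 19.3 kcal/mol; the trifluoromethyl member, 21.3 kcal/mol; the methyl member, 24.2 kcal/mol, and the chloro member, 24.8 kcal/mol, about the same. The series covers a range of 5.5 kcal/mol between the lowest and the highest value of the barrier in electronic energy above the separated molecules at ωB97M-V/def2-TZVP//B3LYP-D3(BJ)/def2-SVP in the gas phase in the series.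

I take one other quantity at a time, and the energy of the whole reaction comes next. As computed, in rising order of the reaction energy in electronic energy between the separate, relaxed molecules of the two sides at ωB97M-V/def2-TZVP//B3LYP-D3(BJ)/def2-SVP in the gas phase: the formyl member, -33.0 kcal/mol; the trifluoromethyl member, -31.4 kcal/mol; the chloro member, -29.9 kcal/mol, and the methyl member, -29.9 kcal/mol, about the same.

Does the reaction energy go along with the barrier here?

Among the four members, in every pair that differs in both, the lower barrier in electronic energy above the separated molecules at ωB97M-V/def2-TZVP//B3LYP-D3(BJ)/def2-SVP in the gas phase goes with the lower reaction energy between the separate, relaxed molecules of the two sides.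

I turn to the two new bonds. Here the bond orders are of Wiberg's kind, in the IAO basis and the charges are IAO charges, at B3LYP-D3(BJ)/def2-SVP.

How far has each bond come at the transition state? I take the methyl member to start with. There, C5-C9 has covered 49% of the way to its product bond order at the transition state of the methyl member, and C6-O3 has covered 33% of the way to its product bond order. Which of the two stands further on in this member? At the transition state of the methyl member, C5-C9 is further along than C6-O3.

I read the same pair for the trifluoromethyl group: C5-C9 has covered 45% of the way to its product bond order at the transition state of the trifluoromethyl member, and C6-O3 has covered 41% of the way to its product bond order. The chloro group is next: C5-C9 has covered 48% of the way to its product bond order at the transition state of the chloro member, and C6-O3 has covered 36% of the way to its product bond order. The formyl group comes after that: C5-C9 has covered 46% of the way to its product bond order at the transition state of the formyl member, and C6-O3 has covered 40% of the way to its product bond order.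

Where does each saddle point stand on its path? The transition state is central in all four members.

One quantity remains: the charge on the atoms of the new carbon-oxygen bond, set member against member. I start with the oxygen, which comes from the aldehyde and is the same atom in all four. O3 carries -0.46 e on O3 at the transition state of the methyl member, beside -0.43 e on O3 at the transition state of the trifluoromethyl member. The remaining pair gives -0.45 e on O3 at the transition state of the chloro member, beside -0.44 e on O3 at the transition state of the formyl member.

Then I cross to the diene end bonded directly to C2, the atom that meets O3. C6 carries -0.14 e on C6 at the transition state of the methyl member, beside -0.12 e on C6 at the transition state of the trifluoromethyl member. The remaining pair gives -0.14 e on C6 at the transition state of the chloro member, beside -0.11 e on C6 at the transition state of the formyl member.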